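Here is the reaction, and your opening job is to read off the groups around its reacting atoms: `Fc1ccc([C:3]2=[CH:6][CH2:1]O[CH2:4]2)cc1>>Fc1ccc(-[c:3]2[cH:6][cH:1]o[cH:4]2)cc1.[H][H]`. The step drawn here, read from left to right, is a loss of dihydrogen from a five-membered ring (a 1,4-elimination across the ring).

What sits on those atoms? The reactant `Fc1ccc([C:3]2=[CH:6][CH2:1]O[CH2:4]2)cc1` is a dihydrofuran: a five-membered ring of four carbons and one oxygen, carrying a fluorophenyl group with its fluorine para to the point of attachment. That fluorophenyl group stands on C3, one end of the ring's carbon-carbon double bond. C6, the other end of that double bond, bears one hydrogen. And which atoms flank the ring oxygen? C1 and C4, two methylene carbons. C1 carries H1 and a second hydrogen, and it is joined to C6. C4 carries H4 and a second hydrogen, and it is joined to C3. You can see that the fluorophenyl group sits next to C4 and two bonds away from C1.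

Now, what has to change? You start with one molecule and end with two. Two bonds break, C1-H1 and C4-H4. One bond forms, H1-H4, between the two departing hydrogens, and that pair leaves as dihydrogen, `[H][H]`. The second hydrogens on C1 and C4 stay where they are, and the ring oxygen stays bonded to both carbons.

What is new in the other product, `Fc1ccc(-[c:3]2[cH:6][cH:1]o[cH:4]2)cc1`? Its ring is now a furan, with the fluorophenyl group still on C3. Written with localised bonds, C1-C6 rises to a double bond, C3-C4 rises to a double bond, and C6-C3 drops to a single bond. C1 and C4 now bear one hydrogen each.

Geometries from B3LYP-D3(BJ)/def2-SVP; on them electronic energies in the gas phase, barriers from the reactant at its lowest located minimum. From B3LYP-D3(BJ)/def2-SVP to B3LYP-D3(BJ)/def2-TZVP this step's barrier goes from 51.5 kcal/mol to 53.0 kcal/mol: by +1.5 kcal/mol. Over 149 steps of the class, computed alike, that change has a median of +0.9 kcal/mol; its middle eight tenths run from +0.3 kcal/mol to +1.7 kcal/mol: this step lies inside that span. The barrier at B3LYP-D3(BJ)/def2-SVP with the class's median added came within 0.8 kcal/mol of the barrier at B3LYP-D3(BJ)/def2-TZVP in eight of ten or more of these steps: allow for as much on a next step of the class. Held against this step: the sum, 52.4 kcal/mol, lies 0.6 kcal/mol from the barrier at B3LYP-D3(BJ)/def2-TZVP, 53.0 kcal/mol: inside the allowance.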